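Student: In `[CH:7]#[N+:4][CH2-:3].CCC[C:8]#[N:1]>>CCC[C:8]1=[N:1][CH2:3][N:4]=[CH:7]1`, which bonds have to be made and broken, and what does each molecule bring to them?

Tutor: Two bonds have to be made: C7-C8 and C3-N1. As drawn, from left to right, this step is a 1,3-dipolar cycloaddition of a nitrile ylide to a cyano group. The ylide `[CH:7]#[N+:4][CH2-:3]` is a three-atom chain of C7, N4 and C3, with a formal positive charge on N4 and a formal negative charge on C3. C7 carries one hydrogen, and C3 is a methylene end with two. Its partner `CCC[C:8]#[N:1]` is butanenitrile, whose cyano group supplies C8 and N1. C8 bears the propyl chain, and N1 has no substituent. None of the drawn bonds breaks outright, and C8-N1 drops from a triple to a double bond. Between C7 and N4 the drawing has a triple bond on the left and a double bond on the right. Both formal charges are gone on the product side. The product `CCCC1=NCN=C1` is a neutral five-membered ring with two double bonds.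

For both reaction energies the reactant side's energy is taken off the product side's: a difference between the separate, relaxed molecules of the two sides; everything here is at B3LYP-D3(BJ)/def2-SVP in the gas phase, the geometries and harmonic frequencies too; the class is one in which two molecules become one; each species counts as an ideal gas at 1 atm, 298.15 K. The electronic reaction energy of this step, -59.9 kcal/mol, becomes -41.6 kcal/mol in free energy: the correction amounts to +18.3 kcal/mol. +14.1 kcal/mol is the entropy term by itself: two freely moving molecules have become one, which trades translation and rotation for vibration; zero-point energy and thermal enthalpy make up the other +4.2 kcal/mol of the correction. Whatever the class, over 22,021 computed steps in which two molecules become one, the largest with 28 non-hydrogen atoms, around a median of +18.1 kcal/mol, four in five of the corrections lie from +16.1 kcal/mol to +19.7 kcal/mol; where no class is known, add 18.1 kcal/mol to the electronic reaction energy and keep a margin of 2.0 kcal/mol. That count is mostly of cycloadditions, though, and a whole class of any kind can lie outside its margin, often at about 15 kcal/mol. In this class by itself 39 steps are counted: a median correction of +18.8 kcal/mol, with four in five from +18.3 kcal/mol to +19.8 kcal/mol; the step told here stands at the lower end of that range. On a further step of the class the estimate of the reaction energy in free energy is its electronic reaction energy plus 18.8 kcal/mol, give or take 1.0 kcal/mol (how far that range reaches from its median); neither margin says how accurate a reaction energy is at this level: each measures the spread of the correction. On this step the coarser rule gives -41.8 kcal/mol against -41.6 kcal/mol computed: 0.2 kcal/mol apart, inside the coarser rule's margin of 2.0 kcal/mol. Worked with the class's median, -59.9 kcal/mol plus 18.8 kcal/mol comes to -41.1 kcal/mol, 0.5 kcal/mol from the computed -41.6 kcal/mol, inside the class's margin of 1.0 kcal/mol; here the coarser rule comes nearer.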